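`C[S@@:7]([CH2:3][CH3:6])=[N:1]S(=O)(=O)c1ccccc1Cl`

Start at the sulfur: S7 carries a methyl group, the ethyl group made of C3 and C6, and N1, and N1 carries an arylsulfonyl group whose benzene ring has a chlorine on the carbon next to the one bonded to the sulfonyl sulfur. The step as drawn: `C[S@@:7]([CH2:3][CH3:6])=[N:1]S(=O)(=O)c1ccccc1Cl>>[CH2:6]=[CH2:3].C[S:7][NH:1]S(=O)(=O)c1ccccc1Cl`. The step drawn here, read from left to right, is a syn elimination of a sulfilimine over five centres, the nitrogen taking the beta hydrogen, giving an alkene and a sulfenamide. The reactant is drawn with no formal charges. C3 is the methylene bonded to S7, and C6 is the methyl carbon at the end of the ethyl group, bearing H6 and two further hydrogens. N1 has two neighbours in the reactant, S7 and the sulfonyl sulfur, and no hydrogen. One bond forms, H6-N1, and two break, H6-C6 and C3-S7. H6 passes from C6 to N1. C6-C3 rises to a double bond. One product is ethene, with C3 and C6 as its two methylene ends. The other is the sulfenamide, in which S7 has two neighbours, the methyl group and N1, and N1 bears the former H6 and the sulfonyl group. The sulfur-nitrogen bond is drawn double on the left and single on the right. S7 is drawn as a stereocentre in the reactant, with the methyl group, C3 and N1 around it, and the sulfur of the sulfenamide is drawn with no such centre. Every barrier is taken from the reactant at its lowest located minimum; the structures are the gas-phase ones throughout, and a solvent model is laid on them in single-point calculations; the level is B3LYP-D3(BJ)/def2-SVP throughout, and the kind of energy is electronic. This step has a barrier of 25.0 kcal/mol in the gas phase and one of 28.7 kcal/mol in a conductor-like polarizable continuum model of acetonitrile; that makes a shift of +3.7 kcal/mol. Across the 75 steps counted in this class, the shifts centre on a median of +3.2 kcal/mol, with eight of ten inside +1.2 kcal/mol to +4.6 kcal/mol; this step is one of the counted; it lies within that span. When a further step of the class is taken up, add 3.2 kcal/mol to its barrier in the gas phase to estimate the one in the conductor-like model of acetonitrile; the margin on that is 2.0 kcal/mol (so far does the span reach from its median); the margin is on the shift alone, not on how true the continuum model is; at 2.0 kcal/mol the margin is over half of the median's 3.2 kcal/mol: the rule says which way the barrier shifts rather than how far. Worked through for this step, 25.0 kcal/mol plus 3.2 kcal/mol equals 28.2 kcal/mol; in the conductor-like model of acetonitrile the calculation finds 28.7 kcal/mol, and that leaves 0.5 kcal/mol, inside the margin; the barrier in the gas phase, left as it is, lies 3.7 kcal/mol from the value computed in the conductor-like model of acetonitrile. With the geometries unchanged, a better level, ωB97M-V/def2-TZVP, gives this step a gas-phase barrier of 35.6 kcal/mol.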